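In `CCC[C:7]#[N+:9][S-:1].c1csc([C:5]#[CH:6])c1>>CCC[c:7]1[n:9][s:1][cH:6][c:5]1-c1cccs1`, the bonds to be made are C7-C5 and S1-C6, and no bond has to break outright: what stands on each side of this step, atom by atom?

The step drawn here, read from left to right, is a 1,3-dipolar cycloaddition of a nitrile sulfide to an alkyne.

On the left stand two molecules. One, `CCC[C:7]#[N+:9][S-:1]`, is the nitrile sulfide, a chain of the three atoms C7, N9 and S1. C7 carries a propyl group and is drawn triple-bonded to N9. N9 bears the formal positive charge and a single bond to S1, and S1 bears the formal negative charge. The other, `[CH:6]#[C:5]c1cccs1`, is a terminal alkyne: C5 and C6 are joined by a triple bond, C6 carries the hydrogen, and C5 carries a thiophene ring, attached at the ring carbon next to the ring sulfur. On the right stands one molecule, `CCC[c:7]1[n:9][s:1][cH:6][c:5]1-c1cccs1`, an isothiazole with no formal charges. Its five-membered ring runs C7, N9, S1, C6, C5 and closes on C7. The new bond C7-C5 joins the nitrile carbon to the alkyne carbon bearing the thiophene ring, and the new bond S1-C6 joins the sulfur to the terminal alkyne carbon. C7-N9 and C5-C6, each drawn triple on the left, are ring bonds on the right, and neither is triple there.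

The comparison is of electronic energies in the gas phase; one set of geometries, optimised at B3LYP-D3(BJ)/def2-SVP, serves both levels; by reaction energy is meant the difference between the separate, relaxed molecules of the two sides. This step's reaction energy is -78.9 kcal/mol at B3LYP-D3(BJ)/def2-SVP and -84.4 kcal/mol at ωB97M-V/def2-TZVP; the shift is -5.5 kcal/mol. Within the class, over 396 counted steps, the same change of level shifts the reaction energy by -6.5 kcal/mol in the median, by -8.3 kcal/mol to -4.7 kcal/mol in eight of ten; among those counted, this step lies inside that span. Given a further step of the class, its reaction energy at B3LYP-D3(BJ)/def2-SVP less 6.5 kcal/mol stands for the one at ωB97M-V/def2-TZVP, allowing 1.8 kcal/mol, as far as that span reaches from the median; what the margin covers is the shift's spread among the counted steps, not the error of either level. On this step: -78.9 kcal/mol less 6.5 kcal/mol gives -85.4 kcal/mol; at ωB97M-V/def2-TZVP the calculation gives -84.4 kcal/mol, 1.0 kcal/mol away, inside the margin.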